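In `CN(C[CH2:3][OH:1])[C:7](C)=[O:2]>>CN(C[CH:3]=[O:1])[CH:7](C)[OH:2]`, the bonds to be made are C7-H3 and O2-H1, and the bonds to be broken are C3-H3 and O1-H1. What changes in this step is this: a carbon-hydrogen bond forms, a hydrogen-oxygen bond forms, a carbon-hydrogen bond breaks, a hydrogen-oxygen bond breaks, a carbon-oxygen single bond becomes a double bond and a carbon-oxygen double bond becomes a single bond; the class of this step holds steps that start from one molecule, taken from two public data sets and computed anew, that share one pattern of such changes with it. Membership goes by the changing bonds and by which of them share an atom, not by what else the molecule bears; the largest member has 10 non-hydrogen atoms. The reactant `C[C:7](=[O:2])N(C)C[CH2:3][OH:1]` is a tertiary amide with a hydroxyl group at the end of one nitrogen substituent. Its nitrogen bears three groups: a methyl group, the acetyl group, whose carbonyl carbon is C7, and a two-carbon chain that ends in the hydroxyl group. C3 is the terminal carbon of that chain: it carries O1, H3, a second hydrogen and the methylene group that leads to the nitrogen. O1 carries H1. C7 carries O2 as its carbonyl oxygen, a methyl group and the nitrogen. H3 passes from C3 to C7, and H1 passes from O1 to O2, within one molecule. At the saddle point the reacting atoms C3, H3, C7, O2, H1 and O1 form a ring of six atoms. C3-O1 rises to a double bond and C7-O2 drops to a single bond. The product `C[CH:7]([OH:2])N(C)C[CH:3]=[O:1]` is new in an aldehyde group at C3 and, at C7, in H3 and a hydroxyl group made up of O2 and the former H1. Both barriers are electronic energies in the gas phase, counted from the minimum at the reactant end of the path, on geometries from B3LYP-D3(BJ)/def2-SVP. Between B3LYP/def2-SVP and B3LYP-D3(BJ)/def2-SVP this step's barrier moves by -0.4 kcal/mol: from 59.0 kcal/mol to 58.6 kcal/mol. The class's own record, 80 steps computed alike: a median move of -0.5 kcal/mol, eight of ten from -1.2 kcal/mol to +0.1 kcal/mol: this step lies inside that span. In the median the class hardly moves, by -0.5 kcal/mol: what matters is the allowance; the barrier at B3LYP-D3(BJ)/def2-SVP of a next step computed alike is estimated by its barrier at B3LYP/def2-SVP with the class's median added, give or take 0.7 kcal/mol: in the class itself that held for eight of ten or more of the steps. Taken as it is, this step's barrier at B3LYP/def2-SVP misses the one at B3LYP-D3(BJ)/def2-SVP by 0.4 kcal/mol; the class's median added gives a sum of 58.5 kcal/mol, 0.1 kcal/mol away: within the allowance. The 80 steps counted include this step.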